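`C/[N+:2]([CH2-:1])=[CH:4]/C#N.C1CC1[C:3]#[CH:6]`

Two bonds have to be made: C4-C6 forms and C1-C3 forms. Nothing in the list of changes is marked as breaking, and that is worth checking against the drawings.

The first partner is `C/[N+:2]([CH2-:1])=[CH:4]/C#N`. Its nitrogen N2 carries a formal positive charge and a methyl group; on one side stands the methylene carbon C1 with a formal negative charge, on the other the carbon C4, drawn with a double bond to N2 and bearing the cyano group. The second partner is `C1CC1[C:3]#[CH:6]`, an alkyne whose inner carbon C3 carries a cyclopropyl ring and whose outer carbon C6 carries a hydrogen. The product is `C[N:2]1[CH2:1][C:3](C2CC2)=[CH:6][C@@H:4]1C#N`. Reading round its new ring gives N2, C1, C3, C6 and C4, so a five-membered ring closes. C6-C3, drawn triple in the alkyne, drops to a double bond in the product, and N2-C4 drops from a double to a single bond. The cyclopropyl ring and the cyano group appear unchanged on both sides.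

A drawing tells which atoms end up joined. It is silent on several things that have to be known. How high is the climb? Where along the path does the transition state lie? Do the two new bonds change in one event, or does an intermediate stand between them? And at the top, has either new bond come further than the other?

Before any number can be trusted, its meaning has to be fixed. For the energies, barriers are counted from the complex of the two partners; unless something else is named they are given in electronic energy, in the gas phase, at B3LYP-D3(BJ)/def2-SVP. For the bonds, charges are IAO charges and bond orders are Wiberg bond orders in the IAO basis.

The place to look at on the way up is the pair of gaps between the ends of the two partners, C4 to C6 and C1 to C3. In the calculation, 26% into the stretch of the path in which the bonds change, the electronic energy at B3LYP-D3(BJ)/def2-SVP in the gas phase stands at 7.8 kcal/mol above the complex of the two partners; C4-C6 is 2.54 Å long (bond order 0.17), C1-C3 is 2.40 Å long (0.20).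

How much of the climb is then still to come, and where does it end? As for the place of the top, the transition state lies at 31% of the stretch of the path in which the bonds change. The height found there is a barrier in electronic energy above the complex of the two partners at B3LYP-D3(BJ)/def2-SVP in the gas phase that comes to 8.1 kcal/mol. A sceptic asks at once what a second method makes of the same geometry, and the answer is a barrier in electronic energy above the complex of the two partners at ωB97M-V/def2-TZVP//B3LYP-D3(BJ)/def2-SVP in the gas phase that comes to 9.3 kcal/mol.

What kind of transition state is this? By the computed bond orders, judged by how far the bond changes have come, the transition state is early. The question about the two new bonds at the top can now be put as well: at the transition state, C1-C3 and C4-C6 are about equally far along.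

Is there a resting place anywhere beyond the top? On this matter, the path runs in one stage.

What remains is the product end. There the things to inspect are again the two new bonds, now as members of the ring, and the energy relative to the starting complex. Near the end of the path, 97% into the stretch of the path in which the bonds change, the electronic energy at B3LYP-D3(BJ)/def2-SVP in the gas phase stands at 50.0 kcal/mol below the complex of the two partners; C4-C6 is 1.67 Å long (bond order 0.92), C1-C3 is 1.56 Å long (0.96).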